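Notes to self on what "the barrier" means for this cycloaddition. Start with the drawn structures. The diene `CO[c:3]1[cH:5][cH:7]o[cH:6]1` is a five-membered ring with one oxygen; a methoxy group sits on C3, next to the reacting carbon C6, and the other reacting carbon C7 is joined to C5. The partner `C/[CH:8]=[CH:4]/[N+](=O)[O-]` carries a nitro group on C4 and a methyl group on C8. Written out with labels, the step is `CO[c:3]1[cH:5][cH:7]o[cH:6]1.C/[CH:8]=[CH:4]/[N+](=O)[O-]>>CO[C:3]1=[CH:5][C@@H:7]2O[C@H:6]1[C@H:8](C)[C@H:4]2[N+](=O)[O-]`. C7-C4 forms and C6-C8 forms. C5-C3 rises to a double bond, and C4-C8 drops to a single bond. The reacting atoms make a ring of six atoms at the transition state, which is exo.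

The forecaster reasoned that the methoxy group pushes density onto C6 and that the nitro group makes C8 the electrophilic end. It reasoned that this pairing should ease the climb. The forecaster thought that the methyl group on C8 would get in the way, and that giving up the ring's cyclic stabilisation would cost energy. For the reaction energy it reasoned that trading two pi bonds for two sigma bonds should pay, but that the bicyclic frame and the lost ring stabilisation would take back part of the gain.

Convention for these notes: what follows is electronic energy at ωB97M-V/def2-TZVP on geometries from B3LYP-D3(BJ)/def2-SVP in the gas phase wherever nothing else is named, with each barrier counted from the separated molecules. The saddle point then stands as a 15.4 kcal/mol barrier in electronic energy above the separated molecules at ωB97M-V/def2-TZVP//B3LYP-D3(BJ)/def2-SVP in the gas phase. On that number, the blind forecast of 18.0 kcal/mol for the barrier in electronic energy above the separated molecules at ωB97M-V/def2-TZVP//B3LYP-D3(BJ)/def2-SVP in the gas phase lies 2.6 kcal/mol over the calculated value. The product side comes out as a -20.8 kcal/mol reaction energy in electronic energy between the separate, relaxed molecules of the two sides at ωB97M-V/def2-TZVP//B3LYP-D3(BJ)/def2-SVP in the gas phase. The blind forecast of -12.0 kcal/mol for the reaction energy in electronic energy between the separate, relaxed molecules of the two sides at ωB97M-V/def2-TZVP//B3LYP-D3(BJ)/def2-SVP in the gas phase lies 8.8 kcal/mol over the calculated value.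

Now the kind of energy, one at a time. With vibrations at their ground level included, going from electronic energy to electronic energy with zero-point energy at B3LYP-D3(BJ)/def2-SVP in the gas phase raises the barrier, counted from the separated molecules, by 1.5 kcal/mol. The enthalpy of activation is the enthalpy gap between transition state and starting point, meaning electronic energy plus zero-point and thermal terms. Here going from electronic energy to enthalpy at B3LYP-D3(BJ)/def2-SVP in the gas phase moves the barrier, counted from the separated molecules, by 0.8 kcal/mol, which counts as about the same. The next kind brings the change to remember: going from electronic energy to free energy (harmonic, 1 atm) at B3LYP-D3(BJ)/def2-SVP in the gas phase raises the barrier, counted from the separated molecules, by 15.0 kcal/mol. Treating the soft vibrations differently, I get a 30.9 kcal/mol barrier in free energy (low modes after Grimme, 1 atm) above the separated molecules at ωB97M-V/def2-TZVP//B3LYP-D3(BJ)/def2-SVP in the gas phase. Changing the standard state as well leaves a 29.0 kcal/mol barrier in free energy (low modes after Grimme, 1 M) above the separated molecules at ωB97M-V/def2-TZVP//B3LYP-D3(BJ)/def2-SVP in the gas phase.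

Then the starting point of the count. The two partners can form a complex, and the same saddle point is a 20.0 kcal/mol barrier in electronic energy above the complex of the two partners at ωB97M-V/def2-TZVP//B3LYP-D3(BJ)/def2-SVP in the gas phase. With the soft-mode treatment it is a 22.3 kcal/mol barrier in free energy (low modes after Grimme, 1 atm) above the complex of the two partners at ωB97M-V/def2-TZVP//B3LYP-D3(BJ)/def2-SVP in the gas phase. For the distance between the two zeros on the geometry method itself, counted from the complex of the two partners the barrier in electronic energy at B3LYP-D3(BJ)/def2-SVP in the gas phase is 7.1 kcal/mol higher than counted from the separated molecules. Keep basis-set superposition in mind: with a double-zeta basis, partners that sit close use each other's basis functions, so the complex and the saddle point both come out a few kcal/mol too low relative to the separated molecules.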